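`[H]/N=[CH:9]\[C:3](N)=[C:5](\N)[N:6](N)N`

Begin with four atoms, C3, C5, N6 and C9: at the saddle point they form the ring in which the bonds change, and you find them labelled in this reaction: `[H]/N=[CH:9]\[C:3](N)=[C:5](\N)[N:6](N)N>>N[C:3]#[C:5]N.[H]/N=[CH:9]\[N:6](N)N`. In this step a carbon-nitrogen bond forms, a carbon-carbon bond breaks, a carbon-nitrogen bond breaks and a carbon-carbon double bond becomes a triple bond; the steps of its class, steps that start from one molecule, taken from a public data set and computed anew, all share this pattern of bonds between the same elements. The class takes in which changing bonds share an atom and leaves out all else in a structure; in size the members go up to 10 non-hydrogen atoms.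

What do you have in the reactant? The reactant, `[H]/N=[CH:9]\[C:3](N)=[C:5](\N)[N:6](N)N`, is one molecule built around the double bond C5-C3. What sits on C3? An amino group, and C9, which carries one hydrogen and a double bond to an imine nitrogen. And on C5? Another amino group, and N6, which bears two amino groups of its own.

Which bonds change between these labelled atoms? N6-C9 forms, joining the nitrogen that stands on C5 to the carbon that stands on C3. C3-C9 breaks, and N6-C5 breaks. C5-C3 rises to a triple bond.

What comes out? Two molecules. In `N[C:3]#[C:5]N` the new triple bond is the whole link between C3 and C5, and each of these carbons now bears one amino group. In `[H]/N=[CH:9]\[N:6](N)N` the new bond is N6-C9: C9 now bears its hydrogen, its imine nitrogen and N6.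

Measured from the minimum at the reactant end of the path, the two barriers share one level, B3LYP-D3(BJ)/def2-SVP, which also gave geometries and harmonic frequencies; the gas counts as ideal, 1 atm, 298.15 K; in this class one molecule passes through the saddle point. Three terms lead from the electronic barrier to the free energy of activation: zero-point energy, thermal enthalpy, and minus the temperature times the entropy, each as a change. A correction of -2.5 kcal/mol leads from this step's barrier of 82.1 kcal/mol in electronic energy to 79.6 kcal/mol in free energy. Counted over 50 of the class's steps, the correction has a median of -2.6 kcal/mol; the middle four fifths reach from -4.0 kcal/mol to -1.3 kcal/mol; the step told here lies inside that range. Taking 2.6 kcal/mol off the electronic barrier of each of these steps gave the one in free energy to within 1.4 kcal/mol in at least four cases in five: the margin to keep. Checked on this step itself: 79.5 kcal/mol from the rule, 79.6 kcal/mol from the calculation, a distance of 0.1 kcal/mol, inside the margin.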